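`[CH2:7]1[CH2:4][CH2:5][C@@H:8]([NH:3]c2c3ccc(cc3ncc2)Cl)[C@@H:1]([NH:2]c2c3c(ncc2)cc(Cl)cc3)[CH2:6]1`

Beside the moving part sit N2 on C1 and N3 on C8, and those carbons are bonded to each other. Each nitrogen carries a hydrogen and a quinoline arm, and each arm has a chlorine on its outer benzene ring. The whole molecule looks like this: `[CH2:7]1[CH2:4][CH2:5][C@@H:8]([NH:3]c2c3ccc(cc3ncc2)Cl)[C@@H:1]([NH:2]c2c3c(ncc2)cc(Cl)cc3)[CH2:6]1`. OrbMol v2 (a neural network potential) supplied structures and energies. The moving part is the all-carbon ring C1-C6-C7-C4-C5-C8, where C6, C7, C4 and C5 are plain methylene groups. The nitrogens ride on that ring and carry their quinoline arms along. The motion is a cyclohexane ring passing out of its chair. The drawing fixes the stereocentres at C1 and C8 but leaves the ring's shape open. Which nitrogen starts axial, and which equatorial? What shape does the ring reach at the end of the path, and how deep is its pucker at each point? How high is the barrier, and where does the final minimum land? Start with the shape. In the chair, N2 on C1 is axial and N3 on C8 is equatorial. A chair with an axial group need not be the lower of the ring's two chairs. From the chair the ring passes to a twist-boat. The ring's puckering amplitude is 0.57 Å in the chair, 0.59 Å at the top of the barrier and 0.77 Å in the twist-boat. Now for the energies along this path. The potential imitates ωB97M-V in def2-TZVPD. Every value below uses the same zero. Gas-phase electronic energy is meant, measured from the starting minimum. Leaving the chair, the ring makes a climb of 12.1 kcal/mol to the saddle point. The path started from one starting conformer. The second minimum sits 6.6 kcal/mol above the first. The ring then faces a return barrier of 5.5 kcal/mol. Other ways out of this chair, and the other chair, were not computed.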